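Notes on this one, straight from the drawing: `COC(=O)N[c:4]1nc[cH:9][n:7][n:2]1.CC(C)(F)[C:1]#[CH:6]>>COC(=O)N[c:4]1nc[cH:9][cH:6][c:1]1C(C)(C)F.[N:7]#[N:2]`. `COC(=O)N[c:4]1nc[cH:9][n:7][n:2]1` is a six-membered ring with three nitrogens. C4 carries the carbamate nitrogen and is bonded to N2; N2 is bonded to N7, and N7 to C9, which bears a hydrogen. C4 and C9 stand across the ring from each other, with N2 and N7 between them on one side and an unlabelled nitrogen and an unlabelled carbon on the other. In `[CH:6]#[C:1]C(C)(C)F`, C1 carries the carbon with the fluorine and the two methyl groups, and C6, at the other end of the alkyne, bears a hydrogen. The alkyne has two different ends, so the labels matter here: C1 bonds to C4 and C6 bonds to C9.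

Reading across the arrow, C4-C1 forms and C9-C6 forms, C4-N2 breaks and N7-C9 breaks. N2 and N7 leave as dinitrogen. In `COC(=O)N[c:4]1nc[cH:9][cH:6][c:1]1C(C)(C)F`, the carbamate nitrogen on C4 and the fluorinated group on C1 stand on neighbouring ring atoms. Open for now: how high the saddle point stands, and in what order the four bonds move.

As drawn, from left to right, this step is a Diels-Alder reaction of a triazine or pyridazine with an alkyne in which dinitrogen leaves in the same kinetic step. From the saddle point the path followed at this level leads down to the aromatic ring and dinitrogen and passes the bicyclic adduct's geometry without stopping at a minimum.

For the path itself, two conventions. Unless something else is named, an energy here is an electronic energy at B3LYP-D3(BJ)/def2-SVP in the gas phase and a barrier is counted from the complex of the two partners. Bond orders are Wiberg bond orders in the IAO basis and charges are IAO charges.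

Keep an eye on C4-C1, C9-C6, C4-N2 and N7-C9. 2% into the stretch of the path in which the bonds change, the electronic energy at B3LYP-D3(BJ)/def2-SVP in the gas phase stands at 22.7 kcal/mol above the complex of the two partners; C4-C1 is 2.63 Å long (bond order 0.08), C9-C6 is 2.31 Å long (0.13), C4-N2 is 1.36 Å long (1.30), N7-C9 is 1.35 Å long (1.39).

Where does the transition state lie? The transition state comes at 16% of the stretch of the path in which the bonds change. How high is it? The calculation finds a 29.8 kcal/mol barrier at B3LYP-D3(BJ)/def2-SVP in the gas phase, in electronic energy, above the complex of the two partners. Right beside it stands a 32.3 kcal/mol barrier at ωB97M-V/def2-TZVP//B3LYP-D3(BJ)/def2-SVP in the gas phase, in electronic energy, above the complex of the two partners. Is this transition state early or late? Early or late is judged here by the bond orders: on average the four forming and breaking bonds have come 20% of their way at the transition state (early under 40%, late over 60%), which makes it early; the place on the way, in per cent of the stretch, is a second measure.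

Do the bonds change together or one after the other? Along the path C9-C6 changes before N7-C9, and along the path C4-N2 lags behind C4-C1. Along the path N7-C9 and C4-N2 change together. At what point of the stretch is each bond half changed? C9-C6 is half changed at 24% of the stretch of the path in which the bonds change, and C4-C1 is half changed at 35% of that stretch. N7-C9 is half changed at 70% of that stretch, and C4-N2 is half changed at 72% of that stretch. The path runs in two stages through a single transition state, with no minimum between them.

Back to C4 and C9, and to the four bonds on them. 99% into the stretch of the path in which the bonds change, the electronic energy at B3LYP-D3(BJ)/def2-SVP in the gas phase stands at 50.8 kcal/mol below the complex of the two partners; C4-C1 is 1.43 Å long (bond order 1.25), C9-C6 is 1.41 Å long (1.37), C4-N2 is 2.21 Å long (0.12), N7-C9 is 2.26 Å long (0.11). From the point at 99% of that stretch the energy has 38.7 kcal/mol yet to fall to the minimum at the product end of the path. Over the step as drawn, the calculation gives a -89.5 kcal/mol reaction energy at B3LYP-D3(BJ)/def2-SVP in the gas phase, in electronic energy, between the minima at the two ends of the path.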